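`COCc1ccc[n:6]c1.C[CH2:8][Br:5]`

Start with the drawing and take nothing else on trust. N6 is a ring nitrogen with a ring carbon on each side, and the methoxymethyl group stands on the ring carbon just past one of them. C8 is a methylene carbon that carries a methyl group and Br5. As drawn: `COCc1ccc[n:6]c1.C[CH2:8][Br:5]>>COCc1ccc[n+:6]([CH2:8]C)c1.[Br-:5]`. On the right, N6 carries C8 and a positive charge, and Br5 stands alone as bromide. N6-C8 forms and C8-Br5 breaks. As drawn, from left to right, this step is a Menshutkin-type alkylation of an azine at nitrogen by an alkyl halide.

What could be foreseen from the structures alone? The forecaster reasoned that the lone pair on N6 would attack C8 and displace bromide in a single bimolecular substitution. It expected one saddle, no intermediate and a smooth rise from the encounter complex. The forecaster judged that the methoxymethyl group would hardly touch the nucleophilicity of N6, and that C8 would stay a good substitution site. The forecaster reasoned that its barrier estimate should rest on a neutral amine attacking a primary bromide in a polar solvent. The forecaster reasoned that N6-C8 would change earlier along the path than C8-Br5, since the forming bond should help with the developing positive charge while the bromine would still be partly bound. The forecaster concluded that the transition state would be central.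

All of that stays a claim until the atoms are checked. Unless something else is named, an energy here is an electronic energy at B3LYP-D3(BJ)/ma-def2-SVP (with p functions on hydrogen) in a conductor-like polarizable continuum model of acetonitrile, and a barrier is counted from the complex of the two partners; the geometries were optimised in that medium too. Bond orders are Wiberg bond orders in the IAO basis and charges are IAO charges.

How long are N6-C8 and C8-Br5 at the first point worth checking? 25% into the stretch of the path in which the bonds change, the electronic energy at B3LYP-D3(BJ)/ma-def2-SVP (with p functions on hydrogen) in a conductor-like polarizable continuum model of acetonitrile stands at 12.4 kcal/mol above the complex of the two partners; N6-C8 is 2.42 Å long (bond order 0.13), C8-Br5 is 2.31 Å long (0.70).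

And where does the transition state lie? The transition state comes at 43% of the stretch of the path in which the bonds change. The blind forecast that the transition state would be central does not hold: judged by how far the bond changes have come, the transition state is early.

How high is that saddle? The calculation gives a 19.7 kcal/mol barrier in electronic energy above the complex of the two partners at ωB97M-V/def2-TZVP//B3LYP-D3(BJ)/ma-def2-SVP (with p functions on hydrogen) in a conductor-like polarizable continuum model of acetonitrile. Beside it stands a 14.8 kcal/mol barrier in electronic energy above the complex of the two partners at B3LYP-D3(BJ)/ma-def2-SVP (with p functions on hydrogen) in a conductor-like polarizable continuum model of acetonitrile. The blind forecast of 21.0 kcal/mol for the barrier in electronic energy above the complex of the two partners at B3LYP-D3(BJ)/ma-def2-SVP (with p functions on hydrogen) in a conductor-like polarizable continuum model of acetonitrile lies 6.2 kcal/mol over the calculated value.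

As for the shape of the path, the blind forecast that the path would run in one stage holds: the path has a single stage. On the sequence, the forecast that N6-C8 would change before C8-Br5 along the path has the numbers leaning against it: the bond orders put the breaking of C8-Br5 ahead, though the lead is not wide enough on every measure for a firm call.

And further along, what is left of C8-Br5, and what has become of N6-C8? 77% into the stretch of the path in which the bonds change, the electronic energy at B3LYP-D3(BJ)/ma-def2-SVP (with p functions on hydrogen) in a conductor-like polarizable continuum model of acetonitrile stands at 4.3 kcal/mol above the complex of the two partners; N6-C8 is 1.86 Å long (bond order 0.68), C8-Br5 is 2.83 Å long (0.11). The point at 77% of that stretch is not the path's end: its energy stands 29.2 kcal/mol above the minimum at the product end of the path. The step carries a -24.9 kcal/mol reaction energy in electronic energy between the minima at the two ends of the path at B3LYP-D3(BJ)/ma-def2-SVP (with p functions on hydrogen) in a conductor-like polarizable continuum model of acetonitrile.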